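`CC(=O)O[C:7]1=[CH:4][CH2:3][CH2:1]1>>CC(=O)O[C:7]([CH:4]=[CH2:3])=[CH2:1]`

`N#Cc1cccc([C:7]2=[CH:4][CH2:3][CH2:1]2)c1>>N#Cc1cccc([C:7]([CH:4]=[CH2:3])=[CH2:1])c1`

The pair shown is made of two reactions of a single class: from left to right as drawn, an electrocyclic ring opening of a cyclobutene each time.

Same core in the acetoxy member and the 3-cyanophenyl member: four carbons, C1, C3, C4 and C7, and the same bond changes on all of them. Left-hand side of each reaction: those four carbons make a four-membered ring, with a double bond between C4 and C7 and with C1 and C3 as the two ring methylene carbons. Right-hand side of each reaction: the ring is gone, and the four carbons make an open diene chain running C3, C4, C7, C1, with a methylene end at C3 and another at C1.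

Bond by bond: C3-C1 breaks. C3-C4 rises to a double bond, and so does C7-C1; these are the two double bonds the right-hand side has and the left-hand side lacks. C4-C7 drops to a single bond.

The one changed group is the one on C7. In the acetoxy member, C7 carries an acetoxy group, attached through its ester oxygen. In the 3-cyanophenyl member, C7 carries a benzene ring, attached through a ring carbon, and the cyano group stands meta to that carbon. On both sides of each reaction the group sits directly on C7, an atom whose bonds change. C7 is bonded to C1, one end of the broken bond, on the left-hand side.

For both members the reaction energy is taken between the reactant and the product, each at its lowest located minimum, right-hand side less left-hand side; what is compared throughout is the electronic reaction energy in the gas phase; which member has the lower, that is the more negative, reaction energy is said only for differences above 1.0 kcal/mol; structures are not part of the comparison: reactants and products are those optimised at B3LYP-D3(BJ)/def2-SVP for both levels.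

At B3LYP-D3(BJ)/def2-SVP the reaction energy of the acetoxy member is -8.0 kcal/mol and that of the 3-cyanophenyl member -5.9 kcal/mol; the acetoxy member's reaction energy is the lower of the two, by 2.1 kcal/mol.

The reaction energies at ωB97M-V/def2-TZVP are -4.9 kcal/mol (the acetoxy member) and -4.8 kcal/mol (the 3-cyanophenyl member); with a difference of 0.1 kcal/mol no lower member is named.

On paper, the 3-cyanophenyl member's reaction forwards and the acetoxy member's backwards add up to an exchange, whose energy is the 3-cyanophenyl member's reaction energy less the acetoxy member's.

Between B3LYP-D3(BJ)/def2-SVP and ωB97M-V/def2-TZVP the shifts in reaction energy are +3.1 kcal/mol for the acetoxy member, +1.1 kcal/mol for the 3-cyanophenyl member; the difference was +2.1 kcal/mol and becomes +0.1 kcal/mol: a change of 2.0 kcal/mol.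

In this class, where 177 pairs of 120 reactions are counted, this change of level shifts a reaction energy by 3.1 kcal/mol and the difference within a pair by 0.7 kcal/mol, median sizes; in eight pairs out of ten the difference changes by at most 1.6 kcal/mol; for the 114 pairs that can be ranked at B3LYP-D3(BJ)/def2-SVP, the ranking at ωB97M-V/def2-TZVP is the same in 95, reversed in none and too close to call in 19; this pair is part of that count.

For a pair of the class that was not counted, carry the difference at B3LYP-D3(BJ)/def2-SVP over unchanged; eight times out of ten the difference at ωB97M-V/def2-TZVP lies within 1.6 kcal/mol of that; of the 114 ranked pairs the ranking survives in 95; single reaction energies are shifted at least twice as much, 3.1 kcal/mol against 0.7 kcal/mol in the median; agreement between the two settings is counted; the accuracy of either level is a separate matter.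

This pair: a change of 2.0 kcal/mol in the difference, outside the 1.6 kcal/mol that covers eight pairs in ten; the acetoxy member lies lower at B3LYP-D3(BJ)/def2-SVP, while at ωB97M-V/def2-TZVP no lower member can be named.

How often such an estimate holds was counted on some computed cases of the class; for further cases it may hold less often.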